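The bonds to make and to break stand in the labels of the reaction as drawn: `c1ccc([C:6]([CH:3]=[C:2]=[O:10])=[O:1])cc1.CO[C:7]#[CH:5]>>CO[c:7]1[o:1][c:6](-c2ccccc2)[cH:3][c:2](=[O:10])[cH:5]1`. The step drawn here, read from left to right, is a [4+2] cycloaddition of an alpha-oxoketene with an alkyne to a 4H-pyran-4-one. Two bonds have to be made: O1-C7 and C2-C5. Each joins an atom of the ketene to an atom of the alkyne. No bond between the labelled atoms breaks outright as drawn, and the remaining changes are changes of bond order, which are best taken one at a time.

In the ketene, O1-C6 is the double bond of the ketone group, and it drops to a single bond. C3-C2 is the carbon-carbon double bond of the ketene unit, and it also drops to a single bond. C6-C3 joins those two groups as a single bond in the reactant, and it rises to a double bond. In the alkyne, C7-C5 goes from a triple bond to a double bond in the product. O10-C2 is drawn as a double bond on both sides.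

Now the groups at the reacting atoms. C6 carries the phenyl ring, and the ring stays on C6 in the product. C3 carries one hydrogen and stands between C6 and C2. C2 carries no hydrogen, and its neighbours in the ketene are C3 and O10. On the alkyne, C7 carries the methoxy group and C5 carries one hydrogen, so one end of the triple bond is substituted and the other bears hydrogen alone.

The ketene supplies the chain O1, C6, C3, C2, and the alkyne supplies C7 and C5. Going round the product, the atoms run O1, C7, C5, C2, C3, C6 and back to O1. The product as drawn therefore holds a six-membered ring with one oxygen in it. O1 has the methoxy-bearing C7 on one side and the phenyl-bearing C6 on the other. C2 stands between C3 and C5, with O10 outside the ring as its carbonyl oxygen.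

Counted from the complex of the two partners, the energies are electronic, at B3LYP-D3(BJ)/def2-SVP in the gas phase; how far a bond has come is measured by the share made of its change in Wiberg bond order from end to end of the path. The barrier comes to 9.5 kcal/mol, the reaction energy to -67.8 kcal/mol. The saddle point has O1-C7 at 2.65 Å (bond order 0.03) and C2-C5 at 2.10 Å (bond order 0.31). 15%: so far, on the mean, the two forming bonds have come at the saddle point; over 244 steps of the class, computed alike, the median is 24%, and the middle eight tenths run from 15% to 27%: this step lies at the lower edge of that span, within a point of its end. Up to a reaction energy of -58.4 kcal/mol, their median, these steps make up the more downhill half, with saddle points at a median of 23%; the other half at 25%: in this class the bonds have come less far at the saddle points of the more downhill steps; this step is of the more downhill half. Three classes, computed alike and ordered by their median reaction energies, each with that median and, behind it, the median of how far the bonds have come at its saddle points: this step's class, 244 steps: -58.4 kcal/mol, 24%; a Diels-Alder reaction of a 2-pyrone with an alkene, 34 steps: -13.6 kcal/mol, 40%; a loss of carbon monoxide from a pyrrole-2,3-dione to an imidoylketene, 182 steps: +37.8 kcal/mol, 74%. In 0 of every 100 steps of this step's class the bond that stands in O1-C7's place is further along at the saddle point than the one in C2-C5's, in 67 the other way round; in 33 the two are level or no call can be made; in this step C2-C5 is the further along. In this step's class the bonds have come within 9 points of the class's median in eight of ten or more of the steps: so much to allow for on a next step of the class; less far the more downhill that next step is. At the more reliable ωB97M-V/def2-TZVP the median reaction energy for the Diels-Alder reaction of a 2-pyrone with an alkene would be about -21 kcal/mol in place of -13.6 kcal/mol. At ωB97M-V/def2-TZVP the median reaction energy for the loss of carbon monoxide from a pyrrole-2,3-dione to an imidoylketene would be about +29 kcal/mol in place of +37.8 kcal/mol.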